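Start with what is drawn on the board: `c1(ccc(C(=O)Nc2nc(c3c(n2)cccc3C)N)cc1)-[c:4]1[n:7][n:2][c:10](C)[n:3][n:11]1.[CH:6](OC)=[CH2:8]>>Nc1nc(nc2cccc(c12)C)NC(c1ccc(cc1)[C@@:4]12[CH2:8][C@@H:6]([C@@:10]([N:2]=[N:7]2)(C)[N:3]=[N:11]1)OC)=O`. On the left you have the substrate, with a six-membered ring of C4, N11, N3, C10, N2 and N7. C4 carries an aryl ring with an amide on it, and C10 carries a methyl group. Beside it stands the methyl vinyl ether, where C6 bears the methoxy group and C8 is a methylene end. What changes in the drawing? C4-C8 and C10-C6 form. C8-C6 becomes single, and so do N11-C4, C4-N7, C10-N3 and C10-N2. N3-N11 and N7-N2 each rise to a double bond.

In kind, the step is a cycloaddition of an alkene to a tetrazine, as far as the bicycle that still holds nitrogen.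

What would you forecast from the drawing? The forecaster saw the drawings, the bonds that change, the method and the questions, and no number. The forecaster reasoned that the methoxy group should make C8 the nucleophilic end of the alkene. The forecaster thought that the amide on the aryl ring would make C4 the more electrophilic ring carbon. It thought that the methyl group would leave C10 less electrophilic. It expected C4-C8 to be the shorter contact at the transition state and C10-C6 to be the longer one.

And the barrier? The forecaster reasoned that a free energy barrier would owe much to entropy, and that the electronic energy should come out lower. It argued that dispersion attraction and the donor-acceptor interaction would stabilise the transition state in the gas phase. It assumed that the methyl group would raise the barrier slightly and that the aryl group would lower it slightly.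

Now to the calculation. A neural network potential named OrbMol v2 supplied the energies and structures. The potential was fitted to ωB97M-V with def2-TZVPD. A small network taught on related steps at the potential's target DFT level corrected both geometries and energies. We work in the setting: gas-phase electronic energy, with barriers counted from the isolated molecules.

Compare the two sides, and you have a reaction energy that comes to -16.8 kcal/mol between the separate, relaxed molecules of the two sides. How high is the climb? The computed step has a barrier that comes to 15.9 kcal/mol. The blind guess of 10.0 kcal/mol for the barrier lay 5.9 kcal/mol too low. The path was traced from a single starting conformer.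

Next, the bonds of the two reactants. Charges and Wiberg bond orders are from GFN2-xTB. In the alkene unit you find C8-C6 with a bond order of 1.44 at the saddle point. Around C4 the ring shows N11-C4 with a bond order of 1.18 and C4-N7 with a bond order of 1.19. Around C10 you read C10-N3 with a bond order of 1.24 and C10-N2 with a bond order of 1.24. The two nitrogen-nitrogen units have N3-N11 with a bond order of 1.56 and N7-N2 with a bond order of 1.54. The forming bonds appear as C4-C8 with a bond order of 0.40 and C10-C6 with a bond order of 0.25.

The product gives you a yardstick for distances: C4-C8 measuring 1.55 Å at the product end of the path and C10-C6 measuring 1.56 Å at the end of the path.

So how long are the forming bonds at the transition state? The computed structure has C4-C8 measuring 2.01 Å at the saddle. The forecast of 2.07 Å for C4-C8 came out 0.06 Å too long. And the other one? The computation shows C10-C6 at 2.20 Å at the saddle. The guess of 2.50 Å for C10-C6 turned out 0.30 Å too long.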